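`[H]/[N:3]=[C:7](/C)[CH2:4][CH:6](O)[NH2:14]>>[H]/[N:14]=[CH:6]\O.C[C:7]([NH2:3])=[CH2:4]` is the first reaction of this case, and `O[CH:10]1[O:11][NH:9][CH2:12]1>>O[CH:10]=[O:11].[NH:9]=[CH2:12]` is the second reaction. Between the open-chain imine that carries an amino group and a hydroxyl group on one carbon, and the hydroxylated four-membered ring of two carbons, one nitrogen and one oxygen, which has the higher barrier in electronic energy, which in free energy, and what becomes of the gap between them from the one kind of energy to the other?

The first reaction starts from an open chain with no ring in it. At one end a methyl group stands on C7, and C7 holds a double bond to N3, an imine nitrogen that bears one hydrogen. From C7 the chain runs through the methylene carbon C4 to C6. C6 bears a hydrogen, a hydroxyl group and the amino nitrogen N14, so one carbon carries both oxygen and nitrogen. Of the two hydrogens on N14, one is named H14. H14 leaves N14 for N3: N3-H14 forms and N14-H14 breaks. C6-C4 breaks, and the carbon chain comes apart there. C6-N14 rises to a double bond, C4-C7 rises to a double bond, and C7-N3 drops to a single bond. Read in the order N3, H14, N14, C6, C4, C7, these bonds run round a closed circuit, and the reacting atoms form a ring of six atoms in the transition state. The imine nitrogen of the start has become an amino nitrogen, and the amino nitrogen of the start has become an imine nitrogen. C4 ends as a terminal methylene carbon, and C6 keeps its hydrogen and its hydroxyl group.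

The second reaction starts from a saturated ring of four atoms. Going round it, C10 is bonded to O11, O11 to N9, N9 to C12, and C12 back to C10. C10 bears a hydroxyl group and a hydrogen, N9 bears a hydrogen, and C12 is a methylene carbon. Two ring bonds break, C10-C12 and N9-O11, and they stand opposite each other in the ring. The other two ring bonds remain: C12-N9 rises to a double bond, and C10-O11 rises to a double bond. The reacting atoms form a ring of four atoms in the transition state. Every hydrogen stays on the atom that bears it. At the end C10 holds a double bond to O11 beside its hydroxyl group, the group of formic acid, and N9 and C12 make up a simple imine.

Set beside each other, the drawings share some features. Each reaction cuts one carbon-carbon bond, each carries a hydroxyl group on a carbon at that cut, and each leaves a new carbon-nitrogen double bond. They part in much else. The second reaction cuts a nitrogen-oxygen bond, and the first reaction moves a hydrogen from one nitrogen to another. The first reaction begins with a chain bearing an imine, an amino group and a methyl group; the second begins with a ring bearing one hydroxyl group. Read at the changing bonds, one or more of the bonds that form or break in the first reaction end at a hydrogen atom, in the second reaction none does; both start from one molecule and end as more than one; the two are paired because their electronic barriers lie within 5.0 kcal/mol, their heavy atoms within three, they share no molecule and are not of one class.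

In both drawings the end holds a carbon that bears a hydroxyl group and a double bond to a further heteroatom, nitrogen in the first reaction and oxygen in the second. Each barrier is counted from the minimum at the reactant end of the path; all stand at ωB97M-V/def2-TZVP on geometries from B3LYP-D3(BJ)/def2-SVP in the gas phase. Zero-point and thermal terms come from a frequency calculation at B3LYP-D3(BJ)/def2-SVP, at 298.15 K. From electronic energy to free energy, the first reaction's barrier in kcal/mol reads 51.5 (electronic energy), 47.0 (zero-point energy added), 46.9 (enthalpy), 47.2 (free energy, harmonic, 1 atm), 47.1 (free energy, low modes after Grimme, 1 M). For the second reaction, in kcal/mol: 46.8 in electronic energy, 44.3 with zero-point energy, 44.3 as an enthalpy, 44.4 as a free energy (harmonic, 1 atm), 44.3 as a free energy (low modes after Grimme, 1 M). Moving the standard state from 1 atm to 1 M leaves both free-energy barriers as they are: in each reaction one species goes in and one saddle point comes out. What is left of the last step once the standard state is set aside, -0.1 in the first reaction and -0.1 kcal/mol in the second, is the low modes' treatment after Grimme.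

In electronic energy the first reaction's barrier is the higher by 4.7 kcal/mol, in free energy (low modes after Grimme, 1 M) by 2.8 kcal/mol: the gap has shrunk by 1.9 kcal/mol. Zero-point energy changes the first reaction's barrier less the second's by -2.0, the step to enthalpy by -0.1, the step to free energy by +0.2 and the last step by 0.0 kcal/mol; a plus raises the first reaction's barrier against the second's. The largest of the four parts is that of zero-point energy; that step leads in 81 of every 100 pairs of this kind (a hydrogen at the changing bonds in one reaction alone; both from one molecule to more than one) chosen as this one is, computed alike, in which one step leads at all. Adding zero-point energy moves the first reaction's barrier by -4.5 and the second reaction's by -2.5 kcal/mol: the first reaction's step is the lower.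

N14-H14, the bond that breaks in the open chain, sits in the amino group on C6, right beside the cut at C6-C4. Counted off the drawings, the first reaction has ten bonds to hydrogen at its start and the second five. Above 2,500 cm-1 the first reaction has ten modes in the reactant and nine at the saddle point, the second five and five; in both the first count equals the number of bonds to hydrogen atoms; N14-H14, the one bond to hydrogen that breaks in the first reaction, stands beside one such mode that is missing at its saddle point; the second reaction has no bond to hydrogen that breaks and keeps every such mode. Of the two zero-point steps the modes above 2,500 cm-1 give -4.5 in the first reaction and +0.1 kcal/mol in the second, the lower in the first reaction; all other modes together give 0.0 in the first and -2.6 kcal/mol in the second. In this pair, as in 82 of 100 of its kind, the lower zero-point step is that of the reaction with a hydrogen among the atoms whose bonds form or break; here every pair of the kind is counted, whichever step leads, and only the two zero-point steps are compared. Stretches of bonds to hydrogen make up the modes above 2,500 cm-1; the first reaction's saddle point has one such stretch fewer than the reactant, that of the bond to hydrogen that breaks, and that stretch's zero-point energy comes off the barrier; all other modes together close again 2.6 kcal/mol of the gap of 4.6 kcal/mol that the modes above 2,500 cm-1 put between the two zero-point steps.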